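`Fc1cc(F)cc([C:2]2=[CH:3][C@@H:5]3O[C@H:6]2[CH:4]=[CH:9]3)c1>>Fc1cc(F)cc(-[c:2]2[cH:3][cH:5]o[cH:6]2)c1.[CH:9]#[CH:4]`

`O=[N+]([O-])[C:2]1=[CH:3][C@@H:5]2O[C@H:6]1[CH:4]=[CH:9]2>>O=[N+]([O-])[c:2]1[cH:3][cH:5]o[cH:6]1.[CH:9]#[CH:4]`

Taken from left to right as drawn, the one reaction is a retro-Diels-Alder loss of an alkyne from a 7-oxanorbornadiene to a furan and so is the other.

Both reactions share one carbon-oxygen skeleton and one set of labels. On the left-hand side of each stands a single bicyclic molecule in which C5 and C6 are joined by three links: through the ring oxygen, through C3 and C2, and through C9 and C4. On the right-hand side of each stand two molecules: a furan, whose five-membered ring holds C2, C3, C5, C6 and the oxygen, and the alkyne made of C4 and C9. Two bonds break, C5-C9 and C6-C4. C5-C3 rises to a double bond, and so does C2-C6. C4-C9 rises to a triple bond, and C3-C2 drops to a single bond. The one group that is changed stands on C2: a 3,5-difluorophenyl ring, attached through a ring carbon, in the 3,5-difluorophenyl member, and a nitro group, attached through its nitrogen, in the nitro member. On the left-hand side, C2 is a doubly bonded ring carbon of the bicycle; on the right-hand side, it is the furan carbon between C3 and C6. On both sides, the group-bearing atom is an end of C3-C2 and of C2-C6. It is next to C6, where C6-C4 breaks, and two bonds from C5, where C5-C9 breaks.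

Both reaction energies are defined alike: the difference between the separate, relaxed molecules of the two sides, with the left-hand side subtracted; the level B3LYP-D3(BJ)/def2-SVP and electronic energy are common to the four reaction energies; two reaction energies within 1.0 kcal/mol of each other are too close to call; otherwise the more negative one is named as the lower; the same structures, those optimised in the gas phase, are used in both media. In the gas phase, 15.1 kcal/mol is computed as the reaction energy of the 3,5-difluorophenyl member, 14.0 kcal/mol as that of the nitro member, so that the nitro member lies 1.1 kcal/mol lower. The reaction energies in a conductor-like polarizable continuum model of toluene are 14.5 kcal/mol (the 3,5-difluorophenyl member) and 13.4 kcal/mol (the nitro member): a difference of 1.1 kcal/mol, and the nitro member lies lower. Run the nitro member's reaction forwards and the 3,5-difluorophenyl member's backwards, on paper: the energy of that exchange is the nitro member's reaction energy less the 3,5-difluorophenyl member's. From the gas phase to the conductor-like model of toluene, -0.6 kcal/mol is the shift of the 3,5-difluorophenyl member's reaction energy and -0.6 kcal/mol that of the nitro member's: the difference stays at -1.1 kcal/mol, the same to the tenth. For 202 pairs from 157 reactions of the class, one reaction energy shifts by 0.6 kcal/mol and a pair's difference by 0.2 kcal/mol (median sizes); in eight pairs out of ten the difference changes by 0.4 kcal/mol at most; for the 108 pairs that can be ranked in the gas phase, the ranking in the conductor-like model of toluene is the same in 101, reversed in none and too close to call in 7; that count includes this pair. For one more pair from the class, estimate the difference in the conductor-like model of toluene by the one in the gas phase; eight times out of ten the two lie within 0.4 kcal/mol; of the 108 ranked pairs the ranking survives in 101; for a single reaction energy the median shift is 0.6 kcal/mol, two times the difference's 0.2 kcal/mol or more; the accuracy of the continuum model is not what these counts test. The rule holds exactly here: the difference is the same to the tenth at both settings; the ranking is the same both times: the nitro member lies lower in the gas phase and in the conductor-like model of toluene.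

How often such an estimate holds was counted on some computed cases of the class; for further cases it may hold less often.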